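The ring of atoms in which the bonds change has six members at the saddle point of this reaction: `Br[c:6]1o[cH:9][cH:5][cH:8]1.CCC(=O)/[CH:4]=[CH:2]\C>>CCC(=O)[C@H:4]1[C@@:6]2(Br)O[C@H:9]([CH:5]=[CH:8]2)[C@H:2]1C`. As drawn, from left to right, this step is a Diels-Alder reaction. Going round that ring at the transition state, one meets C6, C8, C5, C9, C2 and C4.

Which bonds must change? In `Br[c:6]1[cH:8][cH:5][cH:9]o1` the five-membered ring holds one oxygen, bromine sits on C6, and C9 is the other carbon bonded to that oxygen. In `C/[CH:2]=[CH:4]\C(=O)CC` a double bond joins C4, which carries the propanoyl group, to C2, which carries the methyl group. Two bonds form, C6-C4 and C9-C2. C4-C2 drops to a single bond. C6-C8 and C5-C9 each drop to a single bond, and C8-C5 rises to a double bond. In `CCC(=O)[C@@H:4]1[C@H:2](C)[C@H:9]2[CH:5]=[CH:8][C@:6]1(Br)O2` the oxygen bridges C6 and C9, and bromine is still on C6.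

Where do the structures come from? The saddle point, which is exo and has the propanoyl carbonyl group s-cis to the reacting C4-C2 double bond, and the minima on both sides were optimised at B3LYP-D3(BJ)/def2-SVP. Every other level in this account is a single point on those geometries.

How high is the barrier, and what is the energy of the whole step? Unless the sentence names something else, read every energy as electronic energy at B3LYP-D3(BJ)/def2-SVP in the gas phase and every barrier as measured from the separated molecules. For the step as drawn, the calculation arrives at a barrier of 17.0 kcal/mol above the separated molecules, in electronic energy at B3LYP-D3(BJ)/def2-SVP in the gas phase. The two sides are separated by a reaction energy of -8.1 kcal/mol between the separate, relaxed molecules of the two sides, in electronic energy at B3LYP-D3(BJ)/def2-SVP in the gas phase.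

What does B3LYP/6-31G(d) make of the step? On those geometries, the step comes to a barrier of 27.9 kcal/mol above the separated molecules, in electronic energy at B3LYP/6-31G(d)//B3LYP-D3(BJ)/def2-SVP in the gas phase. Set against B3LYP-D3(BJ)/def2-SVP, B3LYP/6-31G(d)//B3LYP-D3(BJ)/def2-SVP raises the barrier, counted from the separated molecules, by 10.9 kcal/mol; both barriers are in electronic energy in the gas phase. For the two sides, it gives a reaction energy of 1.9 kcal/mol between the separate, relaxed molecules of the two sides, in electronic energy at B3LYP/6-31G(d)//B3LYP-D3(BJ)/def2-SVP in the gas phase.

Which values belong to M06-2X/6-31G(d), the next level with that basis set? On the same geometries, the step has a barrier of 17.7 kcal/mol above the separated molecules, in electronic energy at M06-2X/6-31G(d)//B3LYP-D3(BJ)/def2-SVP in the gas phase. Set against B3LYP-D3(BJ)/def2-SVP, M06-2X/6-31G(d)//B3LYP-D3(BJ)/def2-SVP moves the barrier, counted from the separated molecules, by 0.7 kcal/mol: the two values count as about the same; both barriers are in electronic energy in the gas phase. For the two sides, the result is a reaction energy of -15.0 kcal/mol between the separate, relaxed molecules of the two sides, in electronic energy at M06-2X/6-31G(d)//B3LYP-D3(BJ)/def2-SVP in the gas phase.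

One level remains, with a basis set of its own: what does ωB97M-V/def2-TZVP give? The step comes out with a barrier of 20.5 kcal/mol above the separated molecules, in electronic energy at ωB97M-V/def2-TZVP//B3LYP-D3(BJ)/def2-SVP in the gas phase. Set against B3LYP-D3(BJ)/def2-SVP, ωB97M-V/def2-TZVP//B3LYP-D3(BJ)/def2-SVP raises the barrier, counted from the separated molecules, by 3.5 kcal/mol; both barriers are in electronic energy in the gas phase. For the two sides, the calculation arrives at a reaction energy of -13.8 kcal/mol between the separate, relaxed molecules of the two sides, in electronic energy at ωB97M-V/def2-TZVP//B3LYP-D3(BJ)/def2-SVP in the gas phase.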